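A: Begin with what the forecaster could see: the two drawn structures, the list of bonds that change, the method and the medium. It saw no energy, no length and no bond order from the calculation.

B: Then draw the reactant for me.

A: It is `C[C:4](C)=[C:5](O)N[C:1](=O)[NH2:2]`. C1 is a carbonyl carbon that carries the terminal amino nitrogen N2 and a second, inner nitrogen. That inner nitrogen sits on C5, which also bears a hydroxyl group and is doubly bonded to C4. C4 carries two methyl groups.

B: And the other end?

A: It is `C[C:4](C)([C:5]1(O)N[C:1]1=O)[NH2:2]`. C5-C1 forms, so C5, the inner nitrogen and C1 close a ring of three atoms. C4-N2 forms and C1-N2 breaks, so the amino group moves from the carbonyl carbon to the carbon with the two methyl groups. C5-C4 drops to a single bond. The reacting atoms C1, N2, C4 and C5 make a ring of four atoms at the transition state.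

B: How did the forecaster get from there to a barrier?

A: The forecaster reasoned that the small lactam ring of the product would be costly to build. It reasoned that the conjugation running from the double bond through the inner nitrogen to the carbonyl group would be destroyed. The forecaster argued that a strong carbon-nitrogen bond would be traded for a weaker one to a carbon with four substituents. The forecaster judged the help from the hydroxyl group and the inner nitrogen to be minor, and it expected a high barrier.

B: And the look of the saddle point?

A: The forecaster assumed a product lying high in energy, and it concluded that the transition state should resemble that product. It expected a late transition state. The breaking bond should then be stretched beyond an ordinary single bond, and the new bond from nitrogen to carbon should be considerably advanced.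

B: Now the geometry. Where is the migrating nitrogen with respect to its new carbon?

A: The optimised saddle point has a C4-N2 distance of 1.96 Å at the transition state, against a C4-N2 distance of 1.47 Å at the product end of the path. On that distance, the blind forecast of 2.00 Å for C4-N2 at the transition state was 0.04 Å too long, which counts as a hit.

B: What about the bond that N2 leaves?

A: It starts from a C1-N2 distance of 1.37 Å at the reactant end of the path. At the saddle point the calculation finds a C1-N2 distance of 1.54 Å at the transition state. The forecast of 2.05 Å for C1-N2 was 0.51 Å too long.

B: And the ring closure?

A: The structure shows a C5-C1 distance of 1.58 Å, to be set beside a C5-C1 distance of 1.48 Å at the product end of the path.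

B: Lengths are one measure. How far has each bond come in bond order?

A: A word on the terms: by bond order is meant the Wiberg bond order in the IAO basis, by charge the IAO charge, at B3LYP-D3(BJ)/def2-SVP. In that measure C5-C1 stands at 72% of its change in bond order at the transition state, and C4-N2 stands at 47% of its change in bond order. For the bond being given up, C1-N2 stands at 31% of its change in bond order.

B: Which motion carries the molecule over the top?

A: The saddle point has a single imaginary frequency of 612i cm-1, and C4-N2 makes up 74% of the stretching of the three forming and breaking bonds in the imaginary mode.

B: What is the average over the three bonds?

A: On average the three forming and breaking bonds stand at 50% of their change in bond order at the transition state. As to where the saddle point lies, the blind forecast that the transition state would be late does not hold: this is a central transition state.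

B: Is there any separation into stages?

A: Along the path the bonds change in one stage, with a synchronicity of 0.78 at the transition state.

B: Then the energies. What is the convention?

A: Throughout, barriers are counted from the minimum at the reactant end of the path; unless something else is named they are given in electronic energy, in the gas phase, at M06-2X/def2-TZVP//B3LYP-D3(BJ)/def2-SVP. Between the two ends the calculation gives a reaction energy of 40.6 kcal/mol in electronic energy between the minima at the two ends of the path at M06-2X/def2-TZVP//B3LYP-D3(BJ)/def2-SVP in the gas phase.

B: How high is the climb?

A: The saddle point stands at a barrier of 96.3 kcal/mol in electronic energy above the minimum at the reactant end of the path at M06-2X/def2-TZVP//B3LYP-D3(BJ)/def2-SVP in the gas phase. Regarding this height, the blind forecast of 62.0 kcal/mol for the barrier in electronic energy above the minimum at the reactant end of the path at M06-2X/def2-TZVP//B3LYP-D3(BJ)/def2-SVP in the gas phase was 34.3 kcal/mol too low.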